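Before trusting any barrier, look at what is drawn. In `C[C:3](C(N)[CH:4]=[O:8])([OH:1])[C:7](=O)O`, C3 carries a methyl group, the hydroxyl group O1-H1, the carboxylic acid carbon C7 and the carbon that bears the amino group. That same amino-bearing carbon holds the aldehyde group, C4 with its oxygen O8. The hydroxyl carbon and the aldehyde carbon are therefore separated by one atom.

The product is `C[C:3](C(N)[CH:4]([OH:8])[C:7](=O)O)=[O:1]`. What has to happen to get there? C7-C3 breaks and C4-C7 forms, so the acid group moves from C3 to C4. O1-H1 breaks and O8-H1 forms, so the hydrogen passes from one oxygen to the other. C3-O1 rises to a double bond, and C4-O8 drops to a single bond. A ketone stands where the alcohol was, and an alcohol where the aldehyde was. At the saddle point the reacting atoms form a ring of six atoms.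

How high is such a barrier, and how much does the answer depend on the level that is asked? A convention has to be fixed: what follows is electronic energy at B3LYP-D3(BJ)/def2-SVP in the gas phase wherever nothing else is named, with each barrier counted from the minimum at the reactant end of the path. The saddle point and the minima on both sides were optimised there, and every other level is a single point on those structures.

The geometry's own level yields a 52.4 kcal/mol barrier in electronic energy above the minimum at the reactant end of the path at B3LYP-D3(BJ)/def2-SVP in the gas phase. Where does the path end? The computed answer is a reaction energy in electronic energy between the minima at the two ends of the path at B3LYP-D3(BJ)/def2-SVP in the gas phase that comes to -6.0 kcal/mol.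

What does the dispersion term contribute? Leaving it out, one finds a 53.1 kcal/mol barrier in electronic energy above the minimum at the reactant end of the path at B3LYP/def2-SVP//B3LYP-D3(BJ)/def2-SVP in the gas phase. At B3LYP-D3(BJ)/def2-SVP, in electronic energy, the D3(BJ) dispersion term moves the barrier, counted from the minimum at the reactant end of the path, by 0.6 kcal/mol, which counts as about the same.

Next comes another level by name. The single points there yield a 57.7 kcal/mol barrier in electronic energy above the minimum at the reactant end of the path at M06-2X/def2-TZVP//B3LYP-D3(BJ)/def2-SVP in the gas phase, beside a reaction energy in electronic energy between the minima at the two ends of the path at M06-2X/def2-TZVP//B3LYP-D3(BJ)/def2-SVP in the gas phase that comes to -5.2 kcal/mol. As for the shift, going from B3LYP-D3(BJ)/def2-SVP to M06-2X/def2-TZVP//B3LYP-D3(BJ)/def2-SVP, in electronic energy in the gas phase, raises the barrier, counted from the minimum at the reactant end of the path, by 5.3 kcal/mol.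

One level remains to be asked. Here the calculation has a 57.5 kcal/mol barrier in electronic energy above the minimum at the reactant end of the path at ωB97M-V/def2-TZVP//B3LYP-D3(BJ)/def2-SVP in the gas phase, along with a reaction energy in electronic energy between the minima at the two ends of the path at ωB97M-V/def2-TZVP//B3LYP-D3(BJ)/def2-SVP in the gas phase that comes to -5.3 kcal/mol. Against the geometry's own level, going from B3LYP-D3(BJ)/def2-SVP to ωB97M-V/def2-TZVP//B3LYP-D3(BJ)/def2-SVP, in electronic energy in the gas phase, raises the barrier, counted from the minimum at the reactant end of the path, by 5.1 kcal/mol.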